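In `[CH2:1]=[CH:9][CH:6]=[O:8].C1CO[CH:5]=[CH:2]C1>>C1CO[C@H:5]2[CH2:1][CH:9]=[CH:6][O:8][C@H:2]2C1`, the bonds to make are C1-C5 and O8-C2. As drawn, from left to right, this step is a hetero-Diels-Alder reaction of a heterodiene with an alkene.

The heterodiene is `[CH2:1]=[CH:9][CH:6]=[O:8]`, acrolein: a chain of four atoms, C1, C9, C6 and O8, with a methylene end at C1, one hydrogen each on C9 and C6, and the aldehyde oxygen O8 at the other end. The alkene is `[CH:2]1=[CH:5]OCCC1`, a dihydropyran, whose six-membered ring holds one oxygen, three methylene groups and the double bond C5-C2. C5 carries the ring oxygen and one hydrogen; C2 carries a ring methylene and one hydrogen. The product is `[CH:9]1=[CH:6][O:8][C@H:2]2CCCO[C@H:5]2[CH2:1]1`, a bicyclic ether of two six-membered rings that share C5-C2, each ring with one oxygen. Across the step, C1-C9 drops to a single bond, C9-C6 rises to a double bond, and C6-O8 and C5-C2 each drop to a single bond. The new ring runs C5, C1, C9, C6, O8, C2, and C1 is a methylene in it. O8 stands on C2 and the oxygen of the old ring on C5, two neighbouring carbons, each with one hydrogen and each drawn with a defined configuration.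

Both levels are run on one set of geometries, from B3LYP-D3(BJ)/def2-SVP; reaction energies are differences between the separate, relaxed molecules of the two sides; electronic energies in the gas phase are used throughout. At B3LYP/def2-SVP this step's reaction energy is -23.6 kcal/mol; at B3LYP-D3(BJ)/def2-SVP it is -30.3 kcal/mol: a shift of -6.7 kcal/mol. In this class, with 174 steps counted, the shift has a median of -6.8 kcal/mol, eight of ten from -8.8 kcal/mol to -5.6 kcal/mol; this step is among those counted and lies inside that span. With a further step of this class in hand, take 6.8 kcal/mol off the value at B3LYP/def2-SVP, and the result estimates that step's reaction energy at B3LYP-D3(BJ)/def2-SVP, give or take 2.0 kcal/mol, that span's farthest reach from its median; the margin is on the shift between the two levels alone, not on how accurate either level is. Worked on this step, -23.6 kcal/mol less 6.8 kcal/mol makes -30.4 kcal/mol, against -30.3 kcal/mol at B3LYP-D3(BJ)/def2-SVP, a gap of 0.1 kcal/mol, inside the margin.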